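How far is the barrier of this alkyne and borane step corrected between the two energies a paper can quote, and what margin do I keep on a further step of the same sort?

Start from the drawing, `c1cc([C:8]#[CH:6])co1.C1CO[BH:7]O1>>c1cc(/[CH:8]=[CH:6]/[B:7]2OCCO2)co1`: C8 sits directly on a furan ring, and C6 is the open end of the alkyne and bears one hydrogen of its own. The step drawn here, read from left to right, is a hydroboration of an alkyne by a free monomeric borane, boron and hydrogen adding to one side over four centres.

The furan carbon that carries C8 is separated from the ring oxygen by one ring carbon. The other molecule is a five-membered ring of boron, two oxygens and two methylene carbons. B7 stands in that ring between the two oxygens, and H7 is the one atom on B7 outside the ring. Two bonds form and one breaks: C6-B7 forms, C8-H7 forms, and the B7-H7 bond breaks. What is new in the product is a double bond between C6 and C8, in place of the triple bond of the alkyne, drawn with boron and the furan ring on opposite sides. C6 now bears B7 and its own hydrogen, and C8 bears the former H7 and the furan ring.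

One level throughout, B3LYP-D3(BJ)/def2-SVP, geometries and harmonic frequencies included; 298.15 K, ideal gases at 1 atm each; in this class two molecules meet at the saddle point; each barrier is taken from the separated molecules. Zero-point energy, thermal enthalpy and entropy all change on the way up; the first two changes, and minus the temperature times the third, make the electronic barrier a free energy of activation. A correction of +11.8 kcal/mol leads from this step's barrier of 33.3 kcal/mol in electronic energy to 45.1 kcal/mol in free energy. The entropy term alone comes to +12.4 kcal/mol: at the saddle point two molecules move as one unit, and free motion has turned into vibration. Four in five of 76 counted steps of the class show a correction from +10.9 kcal/mol to +14.5 kcal/mol, median +13.5 kcal/mol; this step's correction lies inside that range. To estimate a further step of this class, add 13.5 kcal/mol to its electronic barrier and expect to be within 2.6 kcal/mol, as for at least four in five counted steps. The rule's answer for this step is 46.8 kcal/mol, the calculated barrier 45.1 kcal/mol; they part by 1.7 kcal/mol: inside the margin.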